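I start with the drawing: `C[CH:1]=[N+:9]=[N-:2].C/[CH:6]=[CH:8]\C=O>>C[C@H:1]1[N:9]=[N:2][C@@H:8](C=O)[C@H:6]1C`. C1 carries a methyl group and is bonded to N9. N9 stands between C1 and the end nitrogen N2. On the other molecule, C6 and C8 share the double bond. C6 carries a methyl group. C8 carries the aldehyde group. The new bonds are C1-C6 and N2-C8, so a ring of five atoms closes. C1-N9 drops to a single bond. C6-C8 drops to a single bond.

The step drawn here, read from left to right, is a 1,3-dipolar cycloaddition of a diazo compound to an alkene.

What would the structures lead one to expect? The forecaster reasoned that the aldehyde group would lower the alkene's empty orbital, and that this would lower the barrier. The methyl group on C6 should work against that, and the cis placing of the two substituents should work against it too. The forecaster judged the barrier from that balance. Two pi bonds should give way to two sigma bonds, and that should release energy. The lost conjugation between the aldehyde group and the alkene should temper the release, and the cis substituents in the product should temper it as well.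

I move on to the saddle point. In the calculation it is s-cis, with the oxygen of the carbonyl group on C8 on the same side of its bond to C8 as the double bond C6-C8.

I fix my convention now: what follows is electronic energy at ωB97M-V/def2-TZVP on geometries from B3LYP-D3(BJ)/def2-SVP in the gas phase, with each barrier counted from the separated molecules, wherever nothing else is named. The calculation gives a barrier of 9.1 kcal/mol above the separated molecules, in electronic energy at ωB97M-V/def2-TZVP//B3LYP-D3(BJ)/def2-SVP in the gas phase. The blind forecast of 10.0 kcal/mol for the barrier in electronic energy above the separated molecules at ωB97M-V/def2-TZVP//B3LYP-D3(BJ)/def2-SVP in the gas phase came out 0.9 kcal/mol too high, which counts as a hit.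

That is one number for this saddle point. I keep the structures and change the kind of energy. Zero-point energy is the vibrational energy that a molecule keeps even in its lowest vibrational state. With that term included, I reach a barrier of 11.2 kcal/mol above the separated molecules, in electronic energy with zero-point energy at ωB97M-V/def2-TZVP//B3LYP-D3(BJ)/def2-SVP in the gas phase. Enthalpy comes next, with a barrier of 10.2 kcal/mol above the separated molecules, in enthalpy at ωB97M-V/def2-TZVP//B3LYP-D3(BJ)/def2-SVP in the gas phase. Harmonic free energy brings a barrier of 24.5 kcal/mol above the separated molecules, in free energy (harmonic, 1 atm) at ωB97M-V/def2-TZVP//B3LYP-D3(BJ)/def2-SVP in the gas phase. Grimme's treatment of the low modes brings a barrier of 24.7 kcal/mol above the separated molecules, in free energy (low modes after Grimme, 1 atm) at ωB97M-V/def2-TZVP//B3LYP-D3(BJ)/def2-SVP in the gas phase. I switch the standard state and find a barrier of 22.6 kcal/mol above the separated molecules, in free energy (harmonic, 1 M) at ωB97M-V/def2-TZVP//B3LYP-D3(BJ)/def2-SVP in the gas phase. With both changes, I arrive at a barrier of 22.8 kcal/mol above the separated molecules, in free energy (low modes after Grimme, 1 M) at ωB97M-V/def2-TZVP//B3LYP-D3(BJ)/def2-SVP in the gas phase.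

I go back to bare electronic energy and change the method on the same geometries. The barrier in electronic energy above the separated molecules in the gas phase, always with the saddle point and the minima on both sides as optimised at B3LYP-D3(BJ)/def2-SVP, comes to 5.6 kcal/mol at B3LYP-D3(BJ)/def2-SVP, 7.7 kcal/mol at B3LYP-D3(BJ)/def2-TZVP, 8.7 kcal/mol at ωB97X-D/def2-SVP, 10.6 kcal/mol at ωB97X-D/def2-TZVP and 9.1 kcal/mol at ωB97M-V/def2-TZVP. I take the shifts one at a time. On the basis set alone, in electronic energy in the gas phase, the change from B3LYP-D3(BJ)/def2-SVP to B3LYP-D3(BJ)/def2-TZVP//B3LYP-D3(BJ)/def2-SVP raises the barrier, counted from the separated molecules, by 2.1 kcal/mol. On the functional alone, in electronic energy in the gas phase, the change from B3LYP-D3(BJ)/def2-SVP to ωB97X-D/def2-SVP//B3LYP-D3(BJ)/def2-SVP raises the barrier, counted from the separated molecules, by 3.1 kcal/mol. With functional and basis set both changed, in electronic energy in the gas phase, the change from B3LYP-D3(BJ)/def2-SVP to ωB97X-D/def2-TZVP//B3LYP-D3(BJ)/def2-SVP raises the barrier, counted from the separated molecules, by 5.0 kcal/mol.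

That settles the climb for me, and I turn to where the step leads. Concerning the energy of the whole step, the blind forecast of -31.0 kcal/mol for the reaction energy in electronic energy between the separate, relaxed molecules of the two sides at ωB97M-V/def2-TZVP//B3LYP-D3(BJ)/def2-SVP in the gas phase came out 6.6 kcal/mol too high. The free molecules give a -37.6 kcal/mol reaction energy between the separate, relaxed molecules of the two sides, in electronic energy at ωB97M-V/def2-TZVP//B3LYP-D3(BJ)/def2-SVP in the gas phase. The path's ends give a -30.5 kcal/mol reaction energy between the minima at the two ends of the path, in electronic energy at ωB97M-V/def2-TZVP//B3LYP-D3(BJ)/def2-SVP in the gas phase. The same ends also give a -22.0 kcal/mol reaction energy between the minima at the two ends of the path, in electronic energy at B3LYP-D3(BJ)/def2-SVP in the gas phase.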